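How high is the barrier when this ruthenium hydride complex meets a ketone? The step is drawn here: `CO[C@@H](Cc1ccccc1)C[C:4](Cc1ccccc1)=[O:5].[RuH:6]<-1<-2<-3<-4<-5<-6(<-[cH]7[c]6([cH]2[c]5(C)[cH]4[c]73C)C)[O]CC[NH:3]1C>>CO[C@@H](Cc1ccccc1)C[C@H:4](Cc1ccccc1)[OH:5].[Ru:6]<-1<-2<-3<-4<-56([O]CC[N:3]6C)<-[cH]6[c]1([cH]5[c]4(C)[cH]3[c]26C)C`. The source of energies and geometries is the neural network potential OrbMol v2. An arrow shows a ligand atom that lends electrons to the metal, and arrows from neighbouring carbons stand together for one side-on hold. In the starting complex Ru6 holds mesitylene and an amino alkoxide. Ru6 carries H6 as well, and N3 carries H3 and a methyl group. In the ketone, C4 bears O5, a benzyl group and a chain with a methoxy group and a further benzyl group. The change drawn is a transfer of two hydrogens, one from ruthenium and one from nitrogen, to a carbonyl group. In the drawing C4-H6 and O5-H3 form, and Ru6-H6 and N3-H3 break. This is one step of the cycle, from a complex treated as formed. At the start and at the end the two drawn molecules make up a single complex.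

The forecaster had the structures, the type of step, the method and a remark on the start, and no number. The forecaster reasoned that the electron-rich mesitylene ring and the anionic alkoxide arm pushed density onto Ru6, which made H6 a good hydride donor, while N3-H3 stood well placed as a proton donor. It judged that the start was probably a hydrogen-bonded pair with O5 already held by H3, and that the barrier was counted from a stabilised minimum. It reasoned that the carbonyl at C4, with its two alkyl-type groups, was only moderately electrophilic, and that the beta-methoxy group added a slight activation. It expected a concerted, asynchronous, six-membered passage in which hydride transfer led and proton transfer lagged, over a low electronic barrier. It judged the metal fragment left behind to be electron-poor, supported by donation from the amido nitrogen and the alkoxide oxygen, with the new alcohol probably still hydrogen-bonded to it, and it expected a slightly uphill result. From a step near balance it expected a fairly central saddle point, with Ru6-H6 stretched only modestly.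

OrbMol v2 approximates ωB97M-V/def2-TZVPD, and a small network taught at this level on like steps corrected the electronic energies. Zero-point energy is left out of the electronic energies, and a hydrogen moves in this step. Gas-phase electronic energy is meant, counted from the starting form. The path passes over a saddle point 12.8 kcal/mol above the start. The barrier counts from a single conformer and arrangement of the partners, and a lower one may exist. Counted from the start, the final form is 3.9 kcal/mol higher. The verdicts on the energies follow. For the barrier the forecast came to 9.0 kcal/mol, 3.8 kcal/mol too low. For end minus start the guess came to 3.0 kcal/mol, 0.9 kcal/mol too low.

The geometry of the saddle point comes next. C4-H6 is 1.20 Å at the top of the barrier, and at the top of the barrier O5-H3 comes to 1.35 Å. At the top of the barrier Ru6-H6 stands at 1.97 Å, and at the top of the barrier N3-H3 stands at 1.16 Å. At the top of the barrier O5-C4 measures 1.34 Å, and at the top of the barrier Ru6-N3 comes to 2.11 Å. The angle Ru6-H6-C4 is 155° at the top of the barrier, and at the top of the barrier the angle N3-H3-O5 comes to 173°. The hydride still bridges metal and carbon at the saddle point, nearer to carbon, while the proton is on the move. No bond lengths are given for the start and the end, as too few were checked. The path runs through to the alcohol, and it is less sure that no ion pair, with the hydride alone moved, lies on the way behind a saddle point of its own. The verdicts on the geometry end the answer. The guess of 1.50 Å for C4-H6 in the transition structure came out 0.30 Å too long. The forecast of 1.74 Å for Ru6-H6 at the saddle proved 0.23 Å too short.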